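`C/[N+:3]([O-:6])=[CH:7]/c1ccc(F)cc1.C[C:5]#[C:2]CC#N`

The question asks how high the barrier of this step is, and how that figure depends on the kind of energy and on the starting point of the count. On one partner, C7 carries a para-fluorophenyl ring and a hydrogen and is double-bonded to N3, which bears a methyl group and the oxygen O6. On the other partner, a triple bond joins C5, which bears a methyl group, to C2, which bears a cyanomethyl group. The step as drawn is `C/[N+:3]([O-:6])=[CH:7]/c1ccc(F)cc1.C[C:5]#[C:2]CC#N>>C[N:3]1[O:6][C:2](CC#N)=[C:5](C)[C@@H:7]1c1ccc(F)cc1`. The step drawn here, read from left to right, is a 1,3-dipolar cycloaddition of a nitrone to an alkyne. The bonds C7-C5 and O6-C2 form, and the product holds a five-membered ring.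

The forecaster reasoned that the alkyne would be nearly neutral, with its cyano group only mildly withdrawing by induction. It reasoned that the frontier orbitals of the partners would be neither strongly matched nor strongly mismatched. The forecaster expected the aryl ring and the contact between the partners to help slightly. It expected the groups at both alkyne ends to add some cost. The forecaster judged that these effects would balance one another. The forecaster expected the reaction to run downhill, since a triple bond and the nitrone pi system should give way to two new bonds and one ring double bond. It expected lost conjugation between nitrone and aryl ring and some eclipsing in the ring to take a little of that back.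

The first matter is the kind of energy, beginning with the bare electronic energy. Here the level is ωB97M-V/def2-TZVP//B3LYP-D3(BJ)/def2-SVP in the gas phase, energies are told in electronic energy and a barrier is measured from the separated molecules, save where something else is named. The calculation gives a barrier that comes to 14.6 kcal/mol in electronic energy above the separated molecules at ωB97M-V/def2-TZVP//B3LYP-D3(BJ)/def2-SVP in the gas phase. The blind forecast of 18.0 kcal/mol for the barrier in electronic energy above the separated molecules at ωB97M-V/def2-TZVP//B3LYP-D3(BJ)/def2-SVP in the gas phase was 3.4 kcal/mol too high. Zero-point energy is the vibrational energy that a molecule keeps even in its lowest vibrational state. With that term the saddle point carries a barrier that comes to 15.7 kcal/mol in electronic energy with zero-point energy above the separated molecules at ωB97M-V/def2-TZVP//B3LYP-D3(BJ)/def2-SVP in the gas phase. Enthalpy brings a barrier that comes to 15.1 kcal/mol in enthalpy above the separated molecules at ωB97M-V/def2-TZVP//B3LYP-D3(BJ)/def2-SVP in the gas phase. The next kind is free energy, with a barrier that comes to 29.8 kcal/mol in free energy (harmonic, 1 atm) above the separated molecules at ωB97M-V/def2-TZVP//B3LYP-D3(BJ)/def2-SVP in the gas phase. The treatment of the low modes then yields a barrier that comes to 30.2 kcal/mol in free energy (low modes after Grimme, 1 atm) above the separated molecules at ωB97M-V/def2-TZVP//B3LYP-D3(BJ)/def2-SVP in the gas phase. The change of standard state gives a barrier that comes to 27.9 kcal/mol in free energy (harmonic, 1 M) above the separated molecules at ωB97M-V/def2-TZVP//B3LYP-D3(BJ)/def2-SVP in the gas phase and a barrier that comes to 28.3 kcal/mol in free energy (low modes after Grimme, 1 M) above the separated molecules at ωB97M-V/def2-TZVP//B3LYP-D3(BJ)/def2-SVP in the gas phase.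

The second matter is the starting point: the separated molecules, or the complex that the two partners form. Counted from the complex of the two partners the barrier in electronic energy at B3LYP-D3(BJ)/def2-SVP in the gas phase is 13.9 kcal/mol higher than counted from the separated molecules. Keep basis-set superposition in mind: with a double-zeta basis, partners that sit close use each other's basis functions, so the complex and the saddle point both come out a few kcal/mol too low relative to the separated molecules. The same saddle point also shows a barrier that comes to 25.4 kcal/mol in electronic energy above the complex of the two partners at ωB97M-V/def2-TZVP//B3LYP-D3(BJ)/def2-SVP in the gas phase. Free energy brings a barrier that comes to 27.4 kcal/mol in free energy (harmonic, 1 atm) above the complex of the two partners at ωB97M-V/def2-TZVP//B3LYP-D3(BJ)/def2-SVP in the gas phase.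

The step ends in a -47.0 kcal/mol reaction energy in electronic energy between the separate, relaxed molecules of the two sides at ωB97M-V/def2-TZVP//B3LYP-D3(BJ)/def2-SVP in the gas phase. The blind forecast of -38.0 kcal/mol for the reaction energy in electronic energy between the separate, relaxed molecules of the two sides at ωB97M-V/def2-TZVP//B3LYP-D3(BJ)/def2-SVP in the gas phase was 9.0 kcal/mol too high. The path shows a -36.6 kcal/mol reaction energy in electronic energy between the minima at the two ends of the path at ωB97M-V/def2-TZVP//B3LYP-D3(BJ)/def2-SVP in the gas phase. Its ends also carry a -29.9 kcal/mol reaction energy in electronic energy between the minima at the two ends of the path at B3LYP-D3(BJ)/def2-SVP in the gas phase.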